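I start with what is drawn. The dipole partner is the nitrone `[CH2:8]=[N+:3]([O-:9])CC(=O)OC`, with the ester group on a methylene attached to N3. The alkene partner in the first member is `C/C=C\C(F)(F)F`. I write the whole step out: `COC(=O)C[N+:3](=[CH2:8])[O-:9].C/[CH:1]=[CH:4]\C(F)(F)F>>COC(=O)C[N:3]1[CH2:8][C@@H:4](C(F)(F)F)[C@@H:1](C)[O:9]1`. Two bonds form, C8-C4 and O9-C1. C8-N3 and C4-C1 each drop to a single bond. The product holds a ring of five atoms. C1 carries a methyl group. C4 carries the trifluoromethyl group.

The second member changes one thing. Its alkene is `C/[CH:1]=[CH:4]\CC#N`, with a cyanomethyl group on C4. The varied group therefore sits directly on an atom that gains a bond. In the cyanomethyl group, a methylene stands between C4 and the cyano group.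

The forecaster reasoned that the trifluoromethyl group would withdraw electrons strongly from C4. It reasoned that this would lower the alkene's empty orbital and ease the bond formation at C4. It expected the cyano group to act only weakly on the alkene from one carbon away. The forecaster concluded that the trifluoromethyl member would have the lower barrier. It also guessed the width of the gap between the two.

Unless something else is named, barriers are counted from the separated molecules and given in electronic energy, in the gas phase, at ωB97M-V/def2-TZVP//B3LYP-D3(BJ)/def2-SVP. The members are compared by their endo transition states, and the exo ones are left out. The blind forecast that the trifluoromethyl member would have the lower barrier holds: the barrier in electronic energy above the separated molecules at ωB97M-V/def2-TZVP//B3LYP-D3(BJ)/def2-SVP in the gas phase for the cyanomethyl member, 10.9 kcal/mol, is higher than that for the trifluoromethyl member, 7.9 kcal/mol. As for the size, the blind forecast of 2.5 kcal/mol for the gap by which the trifluoromethyl member would lie below the other, both barriers taken in electronic energy above the separated molecules at ωB97M-V/def2-TZVP//B3LYP-D3(BJ)/def2-SVP in the gas phase, came out 0.5 kcal/mol too small, which counts as a hit.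

I keep one number in hand for the transition states: the barrier in electronic energy above the separated molecules at ωB97M-V/def2-TZVP//B3LYP-D3(BJ)/def2-SVP in the gas phase of the cyanomethyl member lies 3.0 kcal/mol above that of the trifluoromethyl member. Now I need the terms for bonds and atoms: by bond order is meant the Wiberg bond order in the IAO basis, by charge the IAO charge, at B3LYP-D3(BJ)/def2-SVP.

I start with C8-C4, the new bond at the changed carbon. C8-C4 at the transition state of the trifluoromethyl member, 2.23 Å, is longer than that bond at the transition state of the cyanomethyl member, 2.18 Å. Then I turn to the other new bond, O9-C1. The two members are about the same in the O9-C1 distance, the charge on O9 and the charge on C1, all at the transition state.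

How evenly do the two new bonds form in each member? O9-C1 and C8-C4 are about equally far along at the transition state of the trifluoromethyl member. C8-C4 and O9-C1 are about equally far along at the transition state of the cyanomethyl member. And where on the path do these structures stand? The transition state is early in both members.

Now I go back to the two carbons of the new carbon-carbon bond. At the carbon that bears the varied group, the charge on C4 at the transition state of the cyanomethyl member, -0.18 e, is more positive than that at the transition state of the trifluoromethyl member, -0.27 e. At its partner from the nitrone, the charge on C8 at the transition state of the cyanomethyl member, -0.20 e, is more negative than that at the transition state of the trifluoromethyl member, -0.17 e.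

Where does the step end? The reaction energy in electronic energy between the separate, relaxed molecules of the two sides at ωB97M-V/def2-TZVP//B3LYP-D3(BJ)/def2-SVP in the gas phase for the trifluoromethyl member, -40.1 kcal/mol, and that for the cyanomethyl member, -39.1 kcal/mol, are about the same.

Finally I check the two barriers at the level of the geometries: the barrier in electronic energy above the separated molecules at B3LYP-D3(BJ)/def2-SVP in the gas phase for the trifluoromethyl member, 1.0 kcal/mol, is lower than that for the cyanomethyl member, 2.7 kcal/mol.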